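The forecaster could see the structures, the bonds that change, the level and the medium. It could see no number of the calculation. I start where it started, with the drawing: `Cl/[CH:6]=[CH:1]/[CH:2]=[O:3].CO[C:4](C)=[CH2:9]>>CO[C@:4]1(C)[O:3][CH:2]=[CH:1][C@H:6](Cl)[CH2:9]1`. The step drawn here, read from left to right, is a hetero-Diels-Alder reaction of a heterodiene with an alkene. Partner A is `[O:3]=[CH:2]/[CH:1]=[CH:6]/Cl`, which bears C1, C2, O3 and C6, and partner B is `[CH2:9]=[C:4](C)OC`, which bears C4 and C9.

I read the atoms one by one. C6 carries the chlorine. C1 links C6 to C2. C2 is the aldehyde carbon and O3 is its oxygen. C4 carries a methyl group and a methoxy group. C9 is the methylene end. Two bonds form, C6-C9 and O3-C4, and a six-membered ring closes. C1-C2 rises to a double bond. C6-C1 drops to a single bond. C2-O3 drops to a single bond. C9-C4 drops to a single bond. That is the bookkeeping. Now comes the reasoning built on it.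

The forecaster reasoned that the methoxy group on C4 would push electron density to C9. It reasoned that the chlorine and the conjugated carbonyl would pull density out of C6. To the forecaster, the contact between C9 and C6 should be the first and dominant one. The forecaster expected O3-C4 to trail considerably since C4 could comfortably carry a developing positive charge. The forecaster guessed a distance for each forming bond. It guessed O3-C4 to be considerably longer than C6-C9. The forecaster argued that the level of theory would overstate the attraction between the fragments and pull the electronic barrier down. It guessed one figure for that barrier. The forecaster concluded that the transition state would be early because the bonds would still be long and the ring far from formed.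

Now I turn to the calculation, and I take the geometry before any energy. The saddle point has a single imaginary frequency of 490i cm-1. The carbon-carbon contact comes up for inspection now. The optimised structure has C6-C9 measuring 1.98 Å at the transition state. The forecast of 2.15 Å for C6-C9 was 0.17 Å too long. The oxygen side comes next. The same structure has O3-C4 measuring 2.52 Å. As for that contact, the forecast of 2.65 Å for O3-C4 was 0.13 Å too long, which counts as a hit. The finished ring has C6-C9 measuring 1.53 Å at the product end of the path and O3-C4 measuring 1.45 Å.

Distances alone give me no yardstick for progress, and I want one. Bond orders are Wiberg bond orders in the IAO basis and charges are IAO charges. The transition state carries a C6-C9 bond order of 0.51 at the transition state and an O3-C4 bond order of 0.12. Along partner A it carries a C1-C2 bond order of 1.34, a C6-C1 bond order of 1.35 and a C2-O3 bond order of 1.55. On partner B stands a C9-C4 bond order of 1.37. C6-C9 has made 50% of its change in bond order. O3-C4 has made 14% of its change in bond order. The two forming bonds have made 32% of their change in bond order on average. The blind forecast that the transition state would be early holds: this is an early transition state. Along the path O3-C4 lags behind C6-C9. Of the stretching of the two forming bonds in the imaginary mode, C6-C9 makes up 90%.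

That settles the geometry, and I move on to the energy. Unless something else is named, an energy here is an electronic energy at B3LYP-D3(BJ)/def2-SVP in the gas phase and a barrier is counted from the separated molecules. The whole step comes with a reaction energy of -33.0 kcal/mol at B3LYP-D3(BJ)/def2-SVP in the gas phase, in electronic energy, between the separate, relaxed molecules of the two sides. I take the other levels next. One of them gives a barrier of 18.9 kcal/mol at B3LYP/6-31G(d)//B3LYP-D3(BJ)/def2-SVP in the gas phase, in electronic energy, above the separated molecules. Another gives a barrier of 18.4 kcal/mol at ωB97M-V/def2-TZVP//B3LYP-D3(BJ)/def2-SVP in the gas phase, in electronic energy, above the separated molecules. A third gives a barrier of 19.4 kcal/mol at ωB97X-D/def2-TZVP//B3LYP-D3(BJ)/def2-SVP in the gas phase, in electronic energy, above the separated molecules. Then I look at what each partner pays. The electronic distortion energy of partner B at B3LYP-D3(BJ)/def2-SVP in the gas phase, 13.4 kcal/mol, is smaller than that of partner A, 17.8 kcal/mol. The 17.8 kcal/mol of electronic energy to distort partner A, the 13.4 kcal/mol of electronic energy to distort partner B and the electronic interaction energy of -20.3 kcal/mol between them add up to the barrier of 10.9 kcal/mol in electronic energy above the separated molecules at B3LYP-D3(BJ)/def2-SVP in the gas phase. The blind forecast of 11.0 kcal/mol for the barrier in electronic energy above the separated molecules at B3LYP-D3(BJ)/def2-SVP in the gas phase was 0.1 kcal/mol too high, which counts as a hit.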